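The molecule `CCC[NH:5][CH:4]=O` is a formamide with a propyl group on nitrogen. As drawn, N5 carries three groups: the propyl chain, through its methylene end, the hydrogen H5 and the formyl carbon C4. C4 carries a doubly bonded oxygen, the hydrogen H4 and N5. The two hydrogens that react therefore stand on two atoms bonded to each other, one on carbon and one on nitrogen, and each of these atoms also bears a group that takes no part in the bond changes: the oxygen on C4, the propyl chain on N5. The step as a whole is `CCC[NH:5][CH:4]=O>>CCC[N:5]=[C:4]=O.[H][H]`, with one molecule on the left and two on the right. By its class are meant the steps of two public data sets, computed anew, that share its pattern of bonds formed, broken and changed in order between the same elements. No atom enters from outside: the step is the loss of dihydrogen from a single molecule. Two bonds break, N5-H5 and C4-H4. One bond forms, H5-H4, between the two hydrogens that have left the heavy atoms. N5-C4 rises to a double bond. The carbon-oxygen bond stands as a double bond on both sides of the equation, and the propyl chain stays on N5. At the saddle point the reacting atoms form a ring of four atoms: H4, C4, N5 and H5. The product `CCC[N:5]=[C:4]=O`, propyl isocyanate, is new in its N5-C4 double bond: C4 now bears two double bonds and no hydrogen, and N5 bears the propyl chain and C4 alone. The second product, `[H][H]`, is dihydrogen. On geometries from B3LYP-D3(BJ)/def2-SVP throughout: electronic energies in the gas phase, with barriers from the minimum at the reactant end of the path. This step's barrier reads 86.1 kcal/mol at M06-2X/def2-TZVP and 84.5 kcal/mol at ωB97M-V/def2-TZVP, a move by -1.6 kcal/mol. The 52 steps of its class computed alike show -1.1 kcal/mol in the median for that change, eight of ten between -1.6 kcal/mol and -0.6 kcal/mol: this step lies at the lower edge of that span. A next step of this class computed alike: its barrier at M06-2X/def2-TZVP plus the class's median, give or take 0.5 kcal/mol, is what to expect at ωB97M-V/def2-TZVP: it held in eight of ten or more of these steps. This step's own sum, 85.0 kcal/mol, misses its barrier at ωB97M-V/def2-TZVP by 0.5 kcal/mol: within the allowance; without the median added the miss is 1.6 kcal/mol; this step is itself among the 52 steps counted.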